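Step to keep straight, as drawn: `CC(=O)[N-:3][N+:8](C)=[CH2:7].OC[C:4]#[CH:6]>>CC(=O)[N:3]1[N:8](C)[CH2:7][CH:6]=[C:4]1CO`. The step drawn here, read from left to right, is a 1,3-dipolar cycloaddition of an azomethine imine to an alkyne.

Bonds to make: C7-C6 and N3-C4, both single bonds in the product. Bonds to break outright: none. Two bonds change order instead: C7-N8 drops to a single bond, and the triple bond C6-C4 becomes a double bond.

The azomethine imine `[CH2:7]=[N+:8](C)[N-:3]C(C)=O` brings three atoms in a row: C7, N8 and N3. C7 is a methylene end with two hydrogens, double-bonded to N8. N8 carries the formal plus charge and a methyl group. N3 is bonded to N8, carries the formal minus charge, and bears an acetyl group through the carbonyl carbon. It has no hydrogen.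

The alkyne `[CH:6]#[C:4]CO` brings the two carbons of its triple bond. C6 is the terminal carbon, with one hydrogen. C4 is the inner carbon and bears a hydroxymethyl group. The hydroxyl group and the acetyl carbonyl are drawn the same on both sides of the arrow.

The pairing as drawn is specific: the methylene end C7 meets the terminal carbon C6, and the acylated nitrogen N3 meets C4, the carbon with the hydroxymethyl group.

What is new in the product `CC(=O)[N:3]1[C:4](CO)=[CH:6][CH2:7][N:8]1C` is a five-membered ring of N3, N8, C7, C6 and C4, with the double bond C6-C4 inside it and no formal charge left on any atom. N3 now has three neighbours in all: N8, C4 and the acetyl carbon. C4 holds the hydroxymethyl group next to that nitrogen.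

Both barriers count from the separated molecules, at B3LYP-D3(BJ)/def2-SVP, with geometries and harmonic frequencies of that level, as ideal gases at 298.15 K and 1 atm each; in this class two molecules meet at the saddle point. From electronic to Gibbs free energy a barrier adds three changes: zero-point energy, thermal enthalpy, and entropy times minus the temperature. 3.0 kcal/mol in electronic energy, 17.8 kcal/mol in free energy: a correction of +14.8 kcal/mol. Two molecules become one unit at the saddle point, so free motion turns into vibration: the entropy term alone comes to +14.2 kcal/mol. Over 54 counted reactions of the class: a median of +13.2 kcal/mol, +11.7 kcal/mol to +15.0 kcal/mol for four in five; here it lies inside that range. For a further reaction of the class: its electronic barrier plus 13.2 kcal/mol, margin 1.8 kcal/mol: enough in at least four of five counted reactions. For this reaction the sum is 16.2 kcal/mol, the computed barrier 17.8 kcal/mol: a gap of 1.6 kcal/mol, inside the margin.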